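Look at the reaction as drawn, and start with the groups that sit at the reacting atoms: `CC(=O)O[C@@H:2](C)[C:8](=O)[CH:1]=[N+:4]=[N-:7]>>CC(=O)O[C@@H:2](C)[CH:1]=[C:8]=O.[N:4]#[N:7]`. As drawn, from left to right, this step is a Wolff rearrangement.

Read the reactant from the left, with the drawing in front of you. An acetyl group is joined through an ester oxygen to C2, and C2 also carries a methyl group and one hydrogen. C2 is a stereocentre. Its fourth neighbour is C8, a ketone carbon with its carbonyl oxygen. And what stands on the other side of C8? C1, which carries one hydrogen and the diazo group: N4 bears the formal plus charge, and N7, at the end of the chain, bears the formal minus charge.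

Which bonds change? Two break and one forms. C1-N4 breaks, and N4 and N7 leave as a molecule of nitrogen, with N4-N7 now a triple bond and both formal charges gone. C2-C8 breaks as well, and the new bond is C2-C1, so C2 is now bound to C1 where it was bound to C8. What becomes of the link between C1 and C8? C8-C1 rises to a double bond. The organic product is a ketene: C8 bears two double bonds, one to C1 and one to its oxygen, and C1 bears C2 and its hydrogen. The ester group and the methyl group stay on C2, and its stereo mark is drawn the same on both sides, with C1 in the place of C8.

On geometries from B3LYP-D3(BJ)/def2-SVP throughout: electronic energies in the gas phase, with barriers from the reactant at its lowest located minimum. This step's barrier reads 49.5 kcal/mol at B3LYP/def2-SVP and 49.4 kcal/mol at B3LYP-D3(BJ)/def2-SVP, a move by -0.1 kcal/mol. Over 101 steps of the class, computed alike, that change has a median of 0.0 kcal/mol; its middle eight tenths run from -0.7 kcal/mol to +0.8 kcal/mol: this step lies inside that span. A small median move, 0.0 kcal/mol: what counts on a next step of this class computed alike is the allowance, 0.8 kcal/mol around the barrier at B3LYP/def2-SVP with the median added: it held in eight of ten or more of these steps. For this step too the sum came within the allowance: 49.5 kcal/mol, 0.1 kcal/mol from its barrier at B3LYP-D3(BJ)/def2-SVP; with nothing added the two barriers lie 0.1 kcal/mol apart; this step is one of the 101 steps counted. With the geometries unchanged, a better level, ωB97M-V/def2-TZVP, gives this step a barrier of 39.7 kcal/mol.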